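The drawn reactant `C[C:8]1=[C:9](N)[NH:2][C:6]1=O` is a four-membered ring of C6, N2, C9 and C8. A methyl group stands on C8, an amino group on C9 and a carbonyl oxygen on C6, while N2 carries one hydrogen. C8 and C9 share the double bond of the ring. The products as drawn, `C[C:8]#[C:9]N` and `[NH:2]=[C:6]=O`, say which bonds must change. C6-C8 breaks and N2-C9 breaks, and the ring comes apart into two fragments. N2-C6 rises to a double bond, and C9-C8 rises to a triple bond. The methyl and amino groups stay on their carbons in `CC#CN`, and the oxygen stays on C6 in `N=C=O`. At the saddle point the reacting atoms form a ring of four atoms.

The saddle point and the minima on both sides of it were optimised at B3LYP-D3(BJ)/def2-SVP in the gas phase. Every other level in this discussion is a single point on those geometries. How high is the barrier to this ring opening, and how far does the number differ from level to level? What does each level give for the reaction energy?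

In what follows, energies are given in electronic energy at B3LYP-D3(BJ)/def2-SVP in the gas phase, unless something else is named, and a barrier is counted from the minimum at the reactant end of the path. For the ring opening, the calculation finds a barrier of 42.3 kcal/mol in electronic energy above the minimum at the reactant end of the path at B3LYP-D3(BJ)/def2-SVP in the gas phase. A single point on the same structures yields a barrier of 42.9 kcal/mol in electronic energy above the minimum at the reactant end of the path at B3LYP/def2-SVP//B3LYP-D3(BJ)/def2-SVP in the gas phase. The next single point gives a barrier of 44.9 kcal/mol in electronic energy above the minimum at the reactant end of the path at M06-2X/def2-TZVP//B3LYP-D3(BJ)/def2-SVP in the gas phase. The remaining one arrives at a barrier of 44.4 kcal/mol in electronic energy above the minimum at the reactant end of the path at ωB97M-V/def2-TZVP//B3LYP-D3(BJ)/def2-SVP in the gas phase.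

Now the two fragments at the end of the path. Here the calculation reports a reaction energy in electronic energy between the minima at the two ends of the path at B3LYP-D3(BJ)/def2-SVP in the gas phase that comes to 16.1 kcal/mol. The first single point returns a reaction energy in electronic energy between the minima at the two ends of the path at B3LYP/def2-SVP//B3LYP-D3(BJ)/def2-SVP in the gas phase that comes to 15.6 kcal/mol. Beside it stands a reaction energy in electronic energy between the minima at the two ends of the path at M06-2X/def2-TZVP//B3LYP-D3(BJ)/def2-SVP in the gas phase that comes to 13.5 kcal/mol. The series closes with a reaction energy in electronic energy between the minima at the two ends of the path at ωB97M-V/def2-TZVP//B3LYP-D3(BJ)/def2-SVP in the gas phase that comes to 17.1 kcal/mol.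

How far does each single-point barrier lie from the one at the level of the geometry? Taking the levels in the same order, going from B3LYP-D3(BJ)/def2-SVP to B3LYP/def2-SVP//B3LYP-D3(BJ)/def2-SVP, in electronic energy in the gas phase, moves the barrier, counted from the minimum at the reactant end of the path, by 0.6 kcal/mol, which counts as about the same. For the next level, going from B3LYP-D3(BJ)/def2-SVP to M06-2X/def2-TZVP//B3LYP-D3(BJ)/def2-SVP, in electronic energy in the gas phase, raises the barrier, counted from the minimum at the reactant end of the path, by 2.6 kcal/mol. Finally, going from B3LYP-D3(BJ)/def2-SVP to ωB97M-V/def2-TZVP//B3LYP-D3(BJ)/def2-SVP, in electronic energy in the gas phase, raises the barrier, counted from the minimum at the reactant end of the path, by 2.1 kcal/mol.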